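Question: where on its path does the saddle point of the step below lie, and where does that place it among the steps of its class?

At the reactant end of the path, before any bond has started to change, the two molecules are still separate, and the whole change as drawn is `C1CC[CH:9]=[N+:7]([O-:6])C1.COC(=O)[C:3]#[N:5]>>COC(=O)[C:3]1=[N:5][C@@H:9]2CCCC[N:7]2[O:6]1`.

The step drawn here, read from left to right, is a 1,3-dipolar cycloaddition of a nitrone to a nitrile.

The nitrone `C1CC[CH:9]=[N+:7]([O-:6])C1` is a cyclic molecule. Its ring has six atoms: N7, C9 and four methylene carbons. C9 is double-bonded to N7 and carries one hydrogen and a ring methylene group. N7 carries O6 and the other ring methylene group at its far side. N7 bears a formal positive charge and O6 a formal negative charge. The reacting end of this molecule is therefore the chain C9, N7, O6, and the only substituents on it are those ring methylene groups and the one hydrogen on C9.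

The nitrile `COC(=O)[C:3]#[N:5]` is small. C3 is triple-bonded to N5 and carries the ester group directly, a methyl ester whose carbonyl carbon is the neighbour of C3. N5 is the end of the chain and bears nothing else.

Now the bonds. Two bonds form, and no bond breaks as drawn. C9-N5 forms, joining the carbon end of the nitrone to the nitrogen of the nitrile. O6-C3 forms, joining the oxygen of the nitrone to the carbon of the nitrile. C9-N7 drops to a single bond. N5-C3 drops to a double bond. O6-N7 is a single bond as drawn at both ends of the path. The product is drawn with neither of the formal charges of the nitrone.

The product `COC(=O)[C:3]1=[N:5][C@@H:9]2CCCC[N:7]2[O:6]1` keeps every atom of the two reactants. In it C3, N5, C9, N7 and O6 are linked in one new ring, which shares C9-N7 with the old six-membered ring. C3 still bears the ester group and now also O6. C9 still bears its hydrogen and is drawn as a stereocentre.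

At the saddle point the reacting atoms form a ring of five atoms.

A bond's progress is the share made of its change in Wiberg bond order from end to end of the path; the energies, electronic, in the gas phase, at B3LYP-D3(BJ)/def2-SVP, count from the complex of the two partners.

18.0 kcal/mol is the barrier, -13.9 kcal/mol the reaction energy.

The saddle point in numbers: C9-N5 2.06 Å (bond order 0.39) and O6-C3 1.77 Å (bond order 0.51).

On the mean the two forming bonds have come 43% of their way at the saddle point; the 57 steps of its class computed alike show a median of 40%, eight of ten between 36% and 42%: this step lies at the upper edge of that span, within a point of its end.

These steps split at their median reaction energy, -16.6 kcal/mol: the more downhill half has its saddle points at a median of 39%, the other half at 41%: in this class the bonds have come less far at the saddle points of the more downhill steps; this step is of the less downhill half.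

Three classes, computed alike and ordered by their median reaction energies, each with that median and, behind it, the median of how far the bonds have come at its saddle points: 180 steps of the kind a hydride shift from boron to carbon in the Lewis adduct of a borane and a carbonyl compound: -37.6 kcal/mol, 11%; this step's own class, 57 steps: -16.6 kcal/mol, 40%; 76 steps of the kind an uncatalysed transfer of two hydrogens from an alcohol to an imine: +3.8 kcal/mol, 52%.

Eight of ten or more of the steps of this step's class keep within 4 points of its median; allow for as much on a next step of the class; less far the more downhill that next step is.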